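`C[C:1]1(C)C(=O)N(c2cc(-c3cc(Cl)c4c(N)ncnn34)ccc2C(F)(F)F)C[CH2:5][N:6]1[C:2]([CH3:3])=[O:4]`

The lactam ring, the aryl group on its amide nitrogen and every bond stay in place on both sides of the step; only the acetyl group on N6 swings round.

`C[C:1]1(C)C(=O)N(c2cc(-c3cc(Cl)c4c(N)ncnn34)ccc2C(F)(F)F)C[CH2:5][N:6]1[C:2]([CH3:3])=[O:4]`

The moving part is C2-N6, which joins the acetyl carbon to the ring nitrogen. What happens here is a rotation about the carbon-nitrogen bond of a tertiary amide. N6 carries two unlike ring neighbours: the methylene C5 and the fully substituted carbon C1, which bears two methyl groups and the ring carbonyl. Before the turn C1 stands on the side of O4, and after the turn C5 does. OrbMol v2, a neural network potential, gave the numbers.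

The forecast, made from the drawing alone, began with these two neighbours of N6. It reasoned that the start is the comfortable form, with the undemanding oxygen O4 facing the gem-dimethyl carbon C1 and the methylene C5 facing the acetyl methyl C3, although even there C1 crowds O4 enough to twist the amide a little. After the turn C3 is pressed against C1, and ring puckering and some amide twist were judged to give only partial relief, leaving the end clearly above the start. The barrier was placed below that of an unhindered tertiary amide, since crowding already weakens the planar resonance at the start and the perpendicular saddle relieves the contact. The electron-withdrawing lactam carbonyl on C1 was taken to make N6 a poorer donor, a further but modest weakening of the partial double bond. At the saddle, lost conjugation and a pyramidalising nitrogen were expected to stretch the axis, with crowding perhaps adding a little.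

C2-N6 is 1.37 Å before the turn, 1.44 Å at the saddle point and 1.38 Å after the turn. The forecast of 1.45 Å for the axis at the saddle point was 0.01 Å too long. The angle sum at N6 is 358° before the turn, about 340° at the saddle point and 359° after the turn. The torsion O4-C2-N6-C5 reads 68° at the saddle point, against about 165° before the turn and about -10° after the turn. Before the turn the torsion O4-C2-N6-C1 is about 5°, at the saddle point -62°, after the turn about -175°. At the saddle point C1 and C5 straddle the carbonyl plane and lean toward O4. Only one of the two ways over the top was computed. C2-O4 goes from 1.22 Å before the turn to 1.20 Å at the saddle point and to 1.22 Å after the turn. C2-C3 goes from 1.52 Å before the turn to 1.50 Å at the saddle point and to 1.51 Å after the turn.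

All is gas phase and electronic energy, with the start as the zero. The path opens with a climb of 13.1 kcal/mol to the saddle point. Only one starting conformer was followed. Counted from the start, the final form is 1.7 kcal/mol higher. The profile closes with 11.4 kcal/mol for the reverse step. For the barrier the guess was 14.0 kcal/mol, 0.9 kcal/mol too high. For end minus start the guess was 3.5 kcal/mol, 1.8 kcal/mol too high. The potential's model is ωB97M-V/def2-TZVPD.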